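`C[Si](C)(C)[C:5]1=[CH:2][CH2:9][C:1](=[O:3])[CH2:7]1`

The trimethylsilyl group sits on C5, and C5 carries the only carbon-carbon double bond of `C[Si](C)(C)[C:5]1=[CH:2][CH2:9][C:1](=[O:3])[CH2:7]1`, the one to C2. The reactant is a five-membered ring. The carbonyl carbon C1, with its oxygen O3, lies across the ring from that double bond. Its two neighbours are the methylene carbons C7 and C9. C7 is joined to the silyl-bearing C5, and C9 is joined to C2, which carries one hydrogen. In the reaction as drawn, C9-C1 and C7-C1 break, and C1 and O3 leave as carbon monoxide, `[C-:1]#[O+:3]`. C9-C2 rises to a double bond, C5-C7 rises to a double bond, and C2-C5 drops to a single bond, which gives the diene `C=CC(=C)[Si](C)(C)C`. C1-O3 rises to the triple bond of carbon monoxide.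

From the structures one would expect both bonds to C1 to break at a single transition state. The forecaster reasoned that electrons of the two breaking bonds would flow in a cyclic array into the new double bonds, so no intermediate should appear. The forecaster thought the silyl group alone would break the symmetry between the two methylene carbons. It reasoned that silicon should help a carbon that bears it as odd-electron or negative character develops there. If C9-C1 loosened first, an allyl-like fragment would span C9, C2 and C5, with silicon at its end. If C7-C1 loosened first, silicon would sit at the centre of the fragment and should gain little. The forecaster concluded that C9-C1 would change before C7-C1. The forecaster judged the step to be roughly thermoneutral or mildly endothermic, so the transition state should sit midway along the path. It expected the barrier to be set by the breaking of two carbon-carbon single bonds, offset by the growing conjugation of the diene and the strength of the carbon-oxygen triple bond.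

For all that follows, energies are given in electronic energy at B3LYP-D3(BJ)/def2-SVP in the gas phase, unless something else is named, and a barrier is counted from the minimum at the reactant end of the path. Charges are IAO charges and bond orders are Wiberg bond orders in the IAO basis.

The pair of bonds to C1 is what to watch. Along the climb, at 26% of the stretch of the path in which the bonds change the electronic energy at B3LYP-D3(BJ)/def2-SVP in the gas phase is 39.3 kcal/mol above the minimum at the reactant end of the path, with C9-C1 at 1.90 Å (bond order 0.71), C7-C1 at 1.78 Å (0.78).

Where does the transition state lie? The transition state comes at 51% of the stretch of the path in which the bonds change. The blind forecast that the transition state would be central holds: judged by how far the bond changes have come, the transition state is central.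

How high is the saddle point? The calculation gives a 53.3 kcal/mol barrier in electronic energy above the minimum at the reactant end of the path at B3LYP-D3(BJ)/def2-SVP in the gas phase. Beside it stands a 56.0 kcal/mol barrier in electronic energy above the minimum at the reactant end of the path at ωB97M-V/def2-TZVP//B3LYP-D3(BJ)/def2-SVP in the gas phase. On the height of the path, the blind forecast of 45.0 kcal/mol for the barrier in electronic energy above the minimum at the reactant end of the path at B3LYP-D3(BJ)/def2-SVP in the gas phase came out 8.3 kcal/mol too low.

Next come the two bonds to C1, each taken on its own. C9-C1 is half changed at 44% of the stretch of the path in which the bonds change, and C7-C1 is half changed at 48% of that stretch. At the transition state, C9-C1 and C7-C1 are about equally far along. The blind forecast that C9-C1 would change before C7-C1 along the path stays open: the calculation does not settle it.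

How far does C1 stand from C9 and C7 near the product end of the stretch? At 96% of the stretch of the path in which the bonds change the electronic energy at B3LYP-D3(BJ)/def2-SVP in the gas phase is 37.6 kcal/mol above the minimum at the reactant end of the path, with C9-C1 at 2.67 Å (bond order 0.06), C7-C1 at 2.61 Å (0.07).

Turning to the shape of the whole course, the blind forecast that the path would run in one stage holds: along the path the bonds change in one stage.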